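How high is the barrier of this step, and how much does that number depend on the level of theory?

Let us take the step as drawn, `C=[C:7](C)[C:6](C)(N)[CH2:2][N:8](N)N>>C[C:6](N)=[CH2:2].C=[C:7](C)[N:8](N)N`, and start with the bonds. N8-C7 forms, C7-C6 and N8-C2 break, and C6-C2 rises to a double bond. Now read it atom by atom. In the reactant `C=[C:7](C)[C:6](C)(N)[CH2:2][N:8](N)N`, C2 is a methylene carbon between C6 and N8, and N8 carries two amino groups. C6 bears a methyl group, an amino group and C7, and C7 is a carbon of a double bond that also carries a methyl group. In the products, N8 is bonded to C7 in `C=[C:7](C)[N:8](N)N`, and C6 and C2 share the double bond of `[CH2:2]=[C:6](C)N`. One molecule has become two. At the saddle point the reacting atoms N8, C7, C6 and C2 form a ring of four atoms.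

The saddle point and the minima on both sides were optimised at B3LYP-D3(BJ)/def2-SVP, and each other level is a single point on those structures. Three questions are open. How high is the barrier at that level? What do M06-2X/def2-TZVP and ωB97M-V/def2-TZVP give for the same structures? And how do the two ends of the path stand to each other at each level?

One convention comes first: what follows is electronic energy at B3LYP-D3(BJ)/def2-SVP in the gas phase wherever nothing else is named, with each barrier counted from the minimum at the reactant end of the path. For the step as drawn, the calculation finds a barrier in electronic energy above the minimum at the reactant end of the path at B3LYP-D3(BJ)/def2-SVP in the gas phase that comes to 67.4 kcal/mol. A single point on those structures gives a barrier in electronic energy above the minimum at the reactant end of the path at M06-2X/def2-TZVP//B3LYP-D3(BJ)/def2-SVP in the gas phase that comes to 72.6 kcal/mol. The remaining single point brings a barrier in electronic energy above the minimum at the reactant end of the path at ωB97M-V/def2-TZVP//B3LYP-D3(BJ)/def2-SVP in the gas phase that comes to 74.0 kcal/mol.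

Now the two ends of the path, at the same three levels and in the same order. We start from a reaction energy in electronic energy between the minima at the two ends of the path at B3LYP-D3(BJ)/def2-SVP in the gas phase that comes to -1.8 kcal/mol. Next comes a reaction energy in electronic energy between the minima at the two ends of the path at M06-2X/def2-TZVP//B3LYP-D3(BJ)/def2-SVP in the gas phase that comes to 3.3 kcal/mol. The third entry is a reaction energy in electronic energy between the minima at the two ends of the path at ωB97M-V/def2-TZVP//B3LYP-D3(BJ)/def2-SVP in the gas phase that comes to 4.0 kcal/mol.

That leaves the differences in the barrier, each taken against the level of the geometry. In the first case, going from B3LYP-D3(BJ)/def2-SVP to M06-2X/def2-TZVP//B3LYP-D3(BJ)/def2-SVP, in electronic energy in the gas phase, raises the barrier, counted from the minimum at the reactant end of the path, by 5.2 kcal/mol. In the second case, going from B3LYP-D3(BJ)/def2-SVP to ωB97M-V/def2-TZVP//B3LYP-D3(BJ)/def2-SVP, in electronic energy in the gas phase, raises the barrier, counted from the minimum at the reactant end of the path, by 6.6 kcal/mol.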